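The step `FC(F)(F)c1ccc([C:10]([CH:4]=[C:8]=[O:6])=[O:2])cc1.C[C:5]#[CH:1]>>C[c:5]1[o:2][c:10](-c2ccc(C(F)(F)F)cc2)[cH:4][c:8](=[O:6])[cH:1]1` has to make two bonds, O2-C5 and C8-C1, and no bond has to be broken outright: the others change in order alone. One partner is a ketene with an aroyl group on it. C8 stands between O6 and C4 and is doubly bonded to both. C4 bears one hydrogen and is singly bonded to C10, a ketone carbon that carries the carbonyl oxygen O2 and an aryl ring. That ring has a trifluoromethyl group para to C10. The other partner is propyne: C1 is the alkyne carbon with the hydrogen, C5 the one with the methyl group, and C5-C1 is the triple bond.

Along the ketene partner runs a chain of four atoms, O2, C10, C4 and C8, with O2 and C8 at its two ends. The alkyne brings two atoms, C5 and C1. Joining O2 to C5 and C8 to C1 closes a six-membered ring, so the product is the pyranone `C[c:5]1[cH:1][c:8](=[O:6])[cH:4][c:10](-c2ccc(C(F)(F)F)cc2)[o:2]1`, its ring running O2, C10, C4, C8, C1, C5. The labels place the substituents. C5, with its methyl group, is bonded to O2, and so is C10, with its aryl ring. C1, with its hydrogen, is bonded to C8, which stands across the ring from O2 and carries O6.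

The remaining bonds are redrawn around this ring. O2-C10 drops to a single bond. C10-C4 rises to a double bond. C4-C8 drops to a single bond. C5-C1, a triple bond in the alkyne, is a double bond in the ring. O6-C8 is drawn as a double bond on both sides of the arrow. All of these changes belong to this one step, with a single saddle point between the complex of the two partners and the product.

No structure was relaxed in a solvent: each number there rests on single points at the gas-phase geometries and is set against the gas phase; energies are electronic, at B3LYP-D3(BJ)/def2-SVP, the barrier counted from the complex of the two partners; 0.5 kcal/mol or less counts as about the same. The calculation assigns this step a barrier of 17.2 kcal/mol in the gas phase. In the conductor-like model acetonitrile raises the barrier by 1.0 kcal/mol and toluene raises it by 0.5 kcal/mol: the second counts as about the same as in the gas phase. In SMD acetonitrile raises the barrier by 0.7 kcal/mol and toluene lowers it by 0.3 kcal/mol: the second counts as about the same as in the gas phase. For toluene SMD leaves the barrier 0.8 kcal/mol below the conductor-like model's, the larger of the two gaps between the models. Charges are IAO charges. As drawn, the labelled atoms are O2, C10, C4, C8 and O6 of the ketene partner and C5 and C1 of the alkyne, and the bonds that change at them are O2-C5, C8-C1, C10-C4, O2-C10, C4-C8 and C5-C1. At the transition state the labelled atoms bear 0.12 e more charge, signs aside, than at the reactant end of the path. In every 100 steps computed alike whose labelled atoms bear over 0.10 e more charge, signs aside, at the transition state, acetonitrile in the conductor-like model lowers the barrier in 62, raises it in 17 and leaves it about the same in 21: this step belongs to the 17 with the higher barrier; in SMD acetonitrile raises this step's barrier.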